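`CC(=O)C(C)(C)[c:4]1[n:6][s:1][c:3](=O)[o:7]1>>CC(=O)C(C)(C)[C:4]#[N+:6][S-:1].O=[C:3]=[O:7]`

`CC(C)(C1CCC1)[c:4]1[n:6][s:1][c:3](=O)[o:7]1>>CC(C)(C1CCC1)[C:4]#[N+:6][S-:1].O=[C:3]=[O:7]`

Taken from left to right as drawn, each of the two reactions is a loss of carbon dioxide from a 1,3,4-oxathiazol-2-one to a nitrile sulfide.

The single change between the two structures is one group: the acetyl member carries an acetyl group at the spot where the cyclobutyl member carries a cyclobutyl group. On the left-hand side of each reaction stands one molecule, built on a five-membered ring that runs C4, N6, S1, C3, O7 and back to C4, with a carbonyl oxygen on C3. On the right-hand side stand two molecules. One is an open chain that ends in C4, N6 and S1, with a positive charge on N6 and a negative charge on S1. The other is carbon dioxide, made up of C3, O7 and the carbonyl oxygen. The bond changes are the same in both members. C4-O7 and S1-C3 are gone, and the ring with them. The right-hand side has a triple bond between C4 and N6, where the left-hand side has a double bond, and a double bond between C3 and O7, where the left-hand side has a single bond. The changed group sits on none of the atoms whose bonds change. It stands on the carbon bonded to C4, one atom away from C4, and has that place on both sides.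

The four reaction energies are electronic energies, computed for the gas phase; for both members the reaction energy is taken between the separate, relaxed molecules of the two sides, right-hand side less left-hand side; reaction energies are ranked with their signs, the more negative being the lower, and not ranked at 1.0 kcal/mol or less apart; the structures of reactants and products were optimised once, at B3LYP-D3(BJ)/def2-SVP, and both levels use them.

The acetyl member's reaction energy at B3LYP-D3(BJ)/def2-SVP amounts to 16.4 kcal/mol, the cyclobutyl member's to 14.6 kcal/mol: a difference of 1.8 kcal/mol, and the cyclobutyl member lies lower.

At ωB97M-V/def2-TZVP the acetyl member shows a reaction energy of 22.3 kcal/mol, the cyclobutyl member one of 19.9 kcal/mol; the cyclobutyl member's reaction energy is the lower of the two, by 2.4 kcal/mol.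

On paper, the cyclobutyl member's reaction forwards and the acetyl member's backwards add up to an exchange, whose energy is the cyclobutyl member's reaction energy less the acetyl member's.

The step from B3LYP-D3(BJ)/def2-SVP to ωB97M-V/def2-TZVP changes the reaction energy of the acetyl member by +5.9 kcal/mol and that of the cyclobutyl member by +5.3 kcal/mol: the difference goes from -1.8 kcal/mol to -2.4 kcal/mol, a change of 0.6 kcal/mol.

Within the class (189 counted pairs from 157 reactions), this change of level shifts a reaction energy by 7.4 kcal/mol and the difference within a pair by 0.3 kcal/mol, median sizes; in eight pairs out of ten the difference changes by at most 0.7 kcal/mol; ranking is possible at B3LYP-D3(BJ)/def2-SVP for 50 pairs: at ωB97M-V/def2-TZVP the ranking comes out the same in 40, opposite in none, too close to call in 10; the pairs counted for the class include this pair.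

If a further pair from the class is to be judged, the difference at B3LYP-D3(BJ)/def2-SVP is kept as the estimate at ωB97M-V/def2-TZVP, with 0.7 kcal/mol either way covering eight cases out of ten; the lower member stays the lower in 40 of 50 pairs that can be ranked; single reaction energies are shifted at least twice as much, 7.4 kcal/mol against 0.3 kcal/mol in the median; whether either level is right in itself, these counts do not say.

Carried over unchanged, this pair's difference would be off by 0.6 kcal/mol, within the 0.7 kcal/mol allowed; the ranking is the same both times: the cyclobutyl member lies lower at B3LYP-D3(BJ)/def2-SVP and at ωB97M-V/def2-TZVP.

How often such an estimate holds was counted on some computed cases of the class; for further cases it may hold less often.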